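`FC(F)[C@@H:5]1[CH:1]=[CH:6][CH2:8][CH:4]=[CH:3]1`

The difluoromethyl group stands on C5, a saturated ring carbon that also bears H5, and the other saturated ring carbon, C8, bears H8 and one further hydrogen. C5 is flanked by C1 and C3, C8 is flanked by C6 and C4, and the two double bonds of the ring are C1-C6 and C4-C3. The step as drawn is `FC(F)[C@@H:5]1[CH:1]=[CH:6][CH2:8][CH:4]=[CH:3]1>>FC(F)[c:5]1[cH:1][cH:6][cH:8][cH:4][cH:3]1.[H][H]`. C5 and C8 stand opposite each other in the six-membered ring, with one double bond on each of the two arcs of ring between them. What must change for this ring to become a benzene ring? Each saturated carbon has to give up one hydrogen, and the product side shows where these two go: H5 and H8 leave as dihydrogen, and the ring remains as that of difluoromethylbenzene. Counting bonds, one bond forms, H5-H8, and two break, H5-C5 and C8-H8. All of this belongs to one step, with one saddle point between the reactant and the two products. The difluoromethyl group comes through unchanged as drawn, still attached to C5. In the product C5 is bonded to three carbons, C1, C3 and the carbon of the difluoromethyl group, while C8 is bonded to C6, C4 and its remaining hydrogen. The four single ring bonds, C5-C1, C5-C3, C6-C8 and C8-C4, gain double-bond character, and the two double bonds, C1-C6 and C4-C3, lose part of theirs, so that the six ring bonds of the product are those of a benzene ring.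

Each number in a solvent rests on single points at the gas-phase geometries, in electronic energy at B3LYP-D3(BJ)/def2-SVP, and is set against the gas phase; the barrier is counted from the minimum at the reactant end of the path; up to 0.5 kcal/mol counts as about the same. For the loss of H5 and H8 from the ring, the calculation finds a barrier of 47.9 kcal/mol in the gas phase. In the conductor-like model acetonitrile lowers the barrier by 0.7 kcal/mol and toluene lowers it by 0.4 kcal/mol: the second counts as about the same as in the gas phase. In SMD acetonitrile lowers the barrier by 0.5 kcal/mol and toluene raises it by 0.1 kcal/mol: both count as about the same as in the gas phase. The conductor-like model and SMD lie within 0.5 kcal/mol of each other in the barrier, for each solvent. The charges are IAO charges. The named atoms are the six ring carbons C1, C3, C4, C5, C6 and C8 and the two departing hydrogens H5 and H8, and the bonds that change at them are H5-H8, which forms, H5-C5 and C8-H8, which break, and the six bonds of the ring, which change in order. At the transition state the named atoms bear 0.38 e less charge, signs aside, than at the reactant end of the path. Take 100 steps computed alike whose named atoms bear over 0.10 e less charge, signs aside, at the transition state: acetonitrile in the conductor-like model lowers the barrier in 31 of them, leaves it about the same in 36 and raises it in 33; this step is among the 31 with the lower barrier; in SMD acetonitrile leaves this step's barrier about the same.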